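How do these two molecules join, and how high is the climb on the way?

Let us start from the drawing, `CCC(=O)[C:9](=[O:5])[CH:8]=[C:2]=[O:4].C1C[C:7](=[O:3])C1>>CCC(=O)[C:9]1=[CH:8][C:2](=[O:4])[O:3][C:7]2(CCC2)[O:5]1`, and read off which groups sit on the reacting atoms. In `CCC(=O)[C:9](=[O:5])[CH:8]=[C:2]=[O:4]`, C2 is the central ketene carbon: it carries O4 and is joined to C8. C8 bears one hydrogen and is joined to C9. C9 carries O5 and also a propanoyl group. In `[O:3]=[C:7]1CCC1`, C7 carries O3 and belongs to a four-membered ring.

Two bonds form, O5-C7 and C2-O3. In the drawing C9-C8 rises to a double bond, and O5-C9 drops to a single bond, as do C8-C2 and C7-O3. The propanoyl group stays on C9. The product, `CCC(=O)C1=CC(=O)OC2(CCC2)O1`, holds a six-membered ring that shares one atom with a four-membered ring. As drawn, from left to right, this step is a [4+2] cycloaddition of an alpha-oxoketene with a carbonyl compound to a 1,3-dioxin-4-one.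

What might one look for, with only these structures in hand? The forecaster reasoned that C2 would be strongly electrophilic and the natural site for a lone pair on O3. The forecaster expected O3 to approach C2 and zwitterionic character to build up, with O5 closing onto C7 only afterward. The forecaster concluded that C2-O3 would change before O5-C7. It pictured a single transition state governing a passage in two stages. The forecaster judged that the transition state would lie in the central region of the path. The forecaster argued that a ketene electrophile and a polarized carbonyl partner would keep the barrier moderate.

Now we walk the path, and the energies need a convention: energies are given in electronic energy at B3LYP-D3(BJ)/def2-SVP in the gas phase, unless something else is named, and a barrier is counted from the complex of the two partners. Bond orders are Wiberg bond orders in the IAO basis. Keep your eye on C2-O3 and O5-C7: at 25% of the stretch of the path in which the bonds change the electronic energy at B3LYP-D3(BJ)/def2-SVP in the gas phase is 5.2 kcal/mol above the complex of the two partners, with O5-C7 at 2.38 Å (bond order 0.07), C2-O3 at 2.09 Å (0.19).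

Where does the transition state lie? The transition state lies at 46% of the stretch of the path in which the bonds change. The blind forecast that the transition state would be central does not hold: judged by how far the bond changes have come at the transition state, 27% on average (under 40% early, over 60% late), the transition state is early; the per cent of the stretch says where it lies on the way, which is another measure.

How high is the climb to it? The calculation finds a barrier in electronic energy above the complex of the two partners at ωB97M-V/def2-TZVP//B3LYP-D3(BJ)/def2-SVP in the gas phase that comes to 9.2 kcal/mol. Beside it stands a barrier in electronic energy above the complex of the two partners at B3LYP-D3(BJ)/def2-SVP in the gas phase that comes to 6.1 kcal/mol. The blind forecast of 17.0 kcal/mol for the barrier in electronic energy above the complex of the two partners at B3LYP-D3(BJ)/def2-SVP in the gas phase lies 10.9 kcal/mol over the calculated value.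

Now the sequence of the two forming bonds. The blind forecast that C2-O3 would change before O5-C7 along the path has the numbers leaning in its favor: they put C2-O3 ahead, though not by enough on every measure for a firm call. The forecast that the path would run in two stages does not hold: the path runs in one stage.

Return to C2-O3 and O5-C7 once more: at 76% of the stretch of the path in which the bonds change the electronic energy at B3LYP-D3(BJ)/def2-SVP in the gas phase is 1.3 kcal/mol below the complex of the two partners, with O5-C7 at 1.84 Å (bond order 0.53), C2-O3 at 1.53 Å (0.75). At 76% of that stretch the path is not yet at its end: the energy there lies 18.0 kcal/mol above the minimum at the product end of the path. The step as a whole has a reaction energy in electronic energy between the minima at the two ends of the path at B3LYP-D3(BJ)/def2-SVP in the gas phase that comes to -19.3 kcal/mol.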